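`CC12C[C:6](=O)[CH:1]1[N:2]=[CH:9]C2`

Let us draw the ring in which the bonds change: four atoms, C6, C1, N2 and C9. In the reactant `CC12C[C:6](=O)[CH:1]1[N:2]=[CH:9]C2` the carbonyl carbon C6 is bonded to C1, C1 is singly bonded to N2, and N2 is doubly bonded to C9, the imine carbon. In the product `CC12C[C:6](=O)[CH:9](C1)[N:2]=[CH:1]2` the same carbonyl carbon is attached to C9. So the acyl carbon changes its partner across the three-atom unit of C1, N2 and C9: C6-C1 breaks and C9-C6 forms. The imine changes sides as well: C1-N2 rises to a double bond, and C9-N2 drops to a single bond. Everything else, the methyl-bearing quaternary carbon and the methylene groups, keeps its bonds, and the product is again one bicyclic molecule.

What do we want to know about the saddle point? How long are the two bonds to C6 there, which of them has come further, and how is the nitrogen sharing its double bond between the two carbons?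

We begin with the geometry, where the calculation gives lengths of 2.33 Å for C9-C6 and 2.13 Å for C6-C1 at the transition state. Before we talk about bond orders, a word on what they are: the bond orders are of Wiberg's kind, in the IAO basis and the charges are IAO charges, at B3LYP-D3(BJ)/def2-SVP on the data set's geometries. For the two bonds to the carbonyl carbon we find that C6-C1 is further along than C9-C6 at the transition state. In shares of the whole change, C6-C1 has made 66% of its change in bond order at the transition state, while C9-C6 has made 27% of its change in bond order. For the nitrogen the calculation gives a C1-N2 bond order of 1.35 and a C9-N2 bond order of 1.39. As for where the saddle point stands between the two sides, this is a central transition state.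

Does charge build up on the carbons that exchange the acyl group? The calculation puts 0.41 e on C6 at the transition state, with -0.15 e on C1 and -0.14 e on C9.

Now we can ask about heights, and we need a convention: barriers are counted from the reactant as the data set optimised it on its own; unless something else is named they are given in electronic energy, in the gas phase, at B3LYP-D3/TZVP. The energies are the RGD1 data set's own, at B3LYP-D3/TZVP; the set assigned the saddle point to this reaction with a trained classifier and reports no path followed from it at a DFT level; bond orders and charges are ours, at B3LYP-D3(BJ)/def2-SVP on the data set's geometries. How high is the climb with both bonds to C6 stretched like this? The calculation gives a 54.4 kcal/mol barrier in electronic energy at B3LYP-D3/TZVP in the gas phase (above the reactant as the data set optimised it on its own). How do the two bicyclic imines compare? We obtain a reaction energy of -7.1 kcal/mol in electronic energy at B3LYP-D3/TZVP in the gas phase (between the molecules of the two sides, each as the data set optimised it on its own). For the way back the calculation gives a 61.5 kcal/mol reverse barrier in electronic energy at B3LYP-D3/TZVP in the gas phase (above the product as the data set optimised it on its own).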